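`C=[C:3]1[C:4](=O)[NH:1][CH:9]1C`

I start with the ring in which the bonds change: N1, C4, C3 and C9. In the reactant `C=[C:3]1[C:4](=O)[NH:1][CH:9]1C` these four atoms are joined one to the next. C4 carries the carbonyl oxygen. C3 carries the methylene group outside the ring. C9 carries a methyl group, and N1 carries a hydrogen.

Now the products. I see `[H]/[N:1]=[CH:9]/C` and `C=[C:3]=[C:4]=O`. N1 and C9 stay with each other. C3 and C4 stay with each other. So the ring is cut at two places. C9-C3 breaks. N1-C4 breaks. What remains is read off the drawings. C9-N1 rises to a double bond. C4-C3 rises to a double bond. That makes four bonds that change, two of each kind, and at the saddle point the reacting atoms form a ring of four atoms.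

One molecule becomes two fragments in one step. I commit to that reading and move on to the energy.

How high is the saddle point above the reactant? And how does the answer move when the level changes? I need a convention before any value. For everything below, barriers are counted from the minimum at the reactant end of the path; unless something else is named they are given in electronic energy, in the gas phase, at B3LYP-D3(BJ)/def2-SVP.

The geometry's own level comes first. For the climb out of the reactant the calculation gives a barrier of 74.1 kcal/mol in electronic energy above the minimum at the reactant end of the path at B3LYP-D3(BJ)/def2-SVP in the gas phase.

Where does the path end? On the product side the calculation gives a reaction energy of 48.9 kcal/mol in electronic energy between the minima at the two ends of the path at B3LYP-D3(BJ)/def2-SVP in the gas phase.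

Next I take away the dispersion term and keep functional and basis set. The calculation then gives a barrier of 75.0 kcal/mol in electronic energy above the minimum at the reactant end of the path at B3LYP/def2-SVP//B3LYP-D3(BJ)/def2-SVP in the gas phase. What does that term do to the climb? The calculation finds that at B3LYP-D3(BJ)/def2-SVP, in electronic energy, the D3(BJ) dispersion term moves the barrier, counted from the minimum at the reactant end of the path, by 0.8 kcal/mol, which counts as about the same. For the end of the path the same level yields a reaction energy of 46.9 kcal/mol in electronic energy between the minima at the two ends of the path at B3LYP/def2-SVP//B3LYP-D3(BJ)/def2-SVP in the gas phase.

Now the other functional, which comes with the other basis set. Here the calculation gives a barrier of 74.7 kcal/mol in electronic energy above the minimum at the reactant end of the path at M06-2X/def2-TZVP//B3LYP-D3(BJ)/def2-SVP in the gas phase. Its answer for the product side is a reaction energy of 49.2 kcal/mol in electronic energy between the minima at the two ends of the path at M06-2X/def2-TZVP//B3LYP-D3(BJ)/def2-SVP in the gas phase.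

One question is left. How does this barrier stand against that of the geometry's own level? According to the calculation, going from B3LYP-D3(BJ)/def2-SVP to M06-2X/def2-TZVP//B3LYP-D3(BJ)/def2-SVP, in electronic energy in the gas phase, moves the barrier, counted from the minimum at the reactant end of the path, by 0.6 kcal/mol, which counts as about the same.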